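Which bonds change when this ketene meets the aldehyde, and how high is the barrier on the way?

Let us start with what sits on the reacting atoms in the reaction as drawn: `FC(F)(F)[C:5]([CH:8]=[C:2]=[O:3])=[O:7].O=[N+]([O-])c1cccc([CH:4]=[O:9])c1>>O=[N+]([O-])c1cccc([C@H:4]2[O:7][C:5](C(F)(F)F)=[CH:8][C:2](=[O:3])[O:9]2)c1`. On the left, C5 carries a trifluoromethyl group and is double-bonded to O7. C5 is also joined to C8, a carbon with one hydrogen. C8 is double-bonded to C2, and C2 is double-bonded in turn to O3. That run of C8, C2 and O3 is the ketene unit, so this partner holds a carbonyl group right next to a ketene. In the other partner, C4 carries one hydrogen, is double-bonded to O9 and stands on a benzene ring. A nitro group sits on that ring, meta to C4.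

Now go to the right-hand side and walk around the new ring, starting at C4: O7, C5, C8, C2, O9, and back to C4. The product is a six-membered ring with two oxygens in it. Two bonds must form, O7-C4 and C2-O9, and each of them joins one partner to the other. C4 keeps its hydrogen and its nitro-bearing ring, and it now carries both O7 and O9, which makes it a stereocentre in the drawing. The trifluoromethyl group stays on C5, and O3 stands on C2 as a carbonyl oxygen outside the ring. What remains to ask is the height of the barrier on the way to that ring.

Energies are electronic, at B3LYP-D3(BJ)/def2-SVP; the barrier is counted from the complex of the two partners; each number in a solvent rests on single points at the gas-phase geometries and is set against the gas phase; 0.5 kcal/mol or less counts as about the same.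

For this step the calculation finds a barrier of 6.2 kcal/mol in the gas phase.

In acetonitrile the conductor-like model raises the barrier by 0.4 kcal/mol and SMD lowers it by 0.1 kcal/mol: both count as about the same as in the gas phase.

In toluene the conductor-like model raises the barrier by 0.2 kcal/mol and SMD lowers it by 0.1 kcal/mol: both count as about the same as in the gas phase.

In the conductor-like model the barrier comes out about the same in acetonitrile and in toluene: 0.2 kcal/mol apart.

By charge is meant the IAO charge.

The labelled atoms are C2, O3 and C8 of the ketene unit, C5 and O7 of the neighbouring carbonyl group, and C4 and O9 of the aldehyde; at them O7-C4 and C2-O9 form, C5-C8 rises to a double bond, and O7-C5, C8-C2 and C4-O9 each drop to a single bond.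

At the transition state the labelled atoms bear about as much charge, signs aside, as at the reactant end of the path.

Take 100 steps computed alike whose labelled atoms bear about as much charge, signs aside, at the transition state: acetonitrile in the conductor-like model lowers the barrier in 46 of them, leaves it about the same in 36 and raises it in 18; this step is among the 36 with about the same barrier; in SMD acetonitrile leaves this step's barrier about the same.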